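Both partners carry their substituents directly on the reacting atoms, as drawn in `C/[N:4]=[N+:2](\C)[N-:7]C(=O)C(F)(F)F.CO[C:9](C)=[CH2:5]>>CO[C@@:9]1(C)[N:4](C)[N:2](C)[N:7](C(=O)C(F)(F)F)[CH2:5]1`. N4 bears a methyl group, and so does N2 next to it, which holds the formal positive charge. N7, with the formal negative charge, bears a carbonyl group that ends in a trifluoromethyl group. On the alkene, C9 bears a methoxy group and a methyl group, and C5 is a bare methylene end. Two bonds form, N4-C9 and N7-C5. The product is a ring of five atoms.

The step drawn here, read from left to right, is a 1,3-dipolar cycloaddition of an azimine to an alkene.

The transition state has the endo shape. Endo and exo go by the alkene's methyl group here, and not by its ether group. How high is its barrier, and how does that number move with what is counted?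

What follows is electronic energy at ωB97M-V/def2-TZVP on geometries from B3LYP-D3(BJ)/def2-SVP in the gas phase wherever nothing else is named, with each barrier counted from the separated molecules. The calculation finds a barrier in electronic energy above the separated molecules at ωB97M-V/def2-TZVP//B3LYP-D3(BJ)/def2-SVP in the gas phase that comes to 17.8 kcal/mol.

Zero-point energy comes next, with a barrier in electronic energy with zero-point energy above the separated molecules at ωB97M-V/def2-TZVP//B3LYP-D3(BJ)/def2-SVP in the gas phase that comes to 19.2 kcal/mol. The step then shows a barrier in enthalpy above the separated molecules at ωB97M-V/def2-TZVP//B3LYP-D3(BJ)/def2-SVP in the gas phase that comes to 18.5 kcal/mol. The free energy of the saddle point appears as a barrier in free energy (harmonic, 1 atm) above the separated molecules at ωB97M-V/def2-TZVP//B3LYP-D3(BJ)/def2-SVP in the gas phase that comes to 33.9 kcal/mol.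

The treatment of low modes after Grimme places each vibration's entropy between that of a harmonic oscillator and that of a free rotor, closer to the rotor the softer the vibration, while zero-point energy and enthalpy stay harmonic.

This treatment yields a barrier in free energy (low modes after Grimme, 1 atm) above the separated molecules at ωB97M-V/def2-TZVP//B3LYP-D3(BJ)/def2-SVP in the gas phase that comes to 33.9 kcal/mol. A change of standard state leads to a barrier in free energy (harmonic, 1 M) above the separated molecules at ωB97M-V/def2-TZVP//B3LYP-D3(BJ)/def2-SVP in the gas phase that comes to 32.0 kcal/mol. The same change under the Grimme treatment leads to a barrier in free energy (low modes after Grimme, 1 M) above the separated molecules at ωB97M-V/def2-TZVP//B3LYP-D3(BJ)/def2-SVP in the gas phase that comes to 32.0 kcal/mol.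

What do other levels of theory make of the same structures? On the geometries optimised at B3LYP-D3(BJ)/def2-SVP, the saddle point's and those of the minima on both sides, the barrier in electronic energy above the separated molecules in the gas phase comes to 7.8 kcal/mol at B3LYP-D3(BJ)/def2-SVP, 18.9 kcal/mol at B3LYP/6-31G(d), 8.2 kcal/mol at B3LYP-D3(BJ)/6-31G(d), 14.5 kcal/mol at M06-2X/6-311+G(d,p) and 17.8 kcal/mol at ωB97M-V/def2-TZVP. Set against the reference used for the geometries, in electronic energy in the gas phase, the change from B3LYP-D3(BJ)/def2-SVP to B3LYP/6-31G(d)//B3LYP-D3(BJ)/def2-SVP raises the barrier, counted from the separated molecules, by 11.1 kcal/mol. Against that reference again, in electronic energy in the gas phase, the change from B3LYP-D3(BJ)/def2-SVP to B3LYP-D3(BJ)/6-31G(d)//B3LYP-D3(BJ)/def2-SVP moves the barrier, counted from the separated molecules, by 0.4 kcal/mol, which counts as about the same. The third comparison runs the same way: in electronic energy in the gas phase, the change from B3LYP-D3(BJ)/def2-SVP to M06-2X/6-311+G(d,p)//B3LYP-D3(BJ)/def2-SVP raises the barrier, counted from the separated molecules, by 6.7 kcal/mol.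

Solvent shifts come last, for two solvents with two continuum models each. In the first pair, going from the gas phase to a conductor-like polarizable continuum model of acetonitrile at B3LYP-D3(BJ)/def2-SVP, in electronic energy, raises the barrier, counted from the separated molecules, by 6.3 kcal/mol. Beside it, going from the gas phase to the SMD (solvation model based on density) continuum model of acetonitrile at B3LYP-D3(BJ)/def2-SVP, in electronic energy, raises the barrier, counted from the separated molecules, by 5.8 kcal/mol. For the other solvent, going from the gas phase to a conductor-like polarizable continuum model of toluene at B3LYP-D3(BJ)/def2-SVP, in electronic energy, raises the barrier, counted from the separated molecules, by 3.5 kcal/mol. Its second model completes the set: going from the gas phase to the SMD (solvation model based on density) continuum model of toluene at B3LYP-D3(BJ)/def2-SVP, in electronic energy, raises the barrier, counted from the separated molecules, by 2.3 kcal/mol.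

The step ends on a reaction energy in electronic energy between the minima at the two ends of the path at B3LYP-D3(BJ)/def2-SVP in the gas phase that comes to -25.8 kcal/mol. It shows a reaction energy in electronic energy between the minima at the two ends of the path at ωB97M-V/def2-TZVP//B3LYP-D3(BJ)/def2-SVP in the gas phase that comes to -29.3 kcal/mol.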